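`C[C:7]#[N+:2][O-:6].COB(OC)[C:5]#[CH:3]>>COB(OC)[c:5]1[c:7](C)[n:2][o:6][cH:3]1`

`Br[C:7]#[N+:2][O-:6].COB(OC)[C:5]#[CH:3]>>COB(OC)[c:5]1[c:7](Br)[n:2][o:6][cH:3]1`

Taken from left to right as drawn, each of the two reactions is a 1,3-dipolar cycloaddition of a nitrile oxide to an alkyne.

One thing differs between the two: the group on C7, a methyl group in the methyl member and a bromine atom in the bromo member. Left-hand side, each member: two separate molecules. One is the nitrile oxide, a chain of C7, N2 and O6 with a triple bond C7-N2, a formal plus on N2 and a formal minus on O6. The other is the alkyne, identical in both members, with C5 and C3 joined by a triple bond, a hydrogen on C3, and on C5 a boron atom carrying two methoxy groups. Right-hand side, each member: one molecule with a five-membered ring, running C5, C7, N2, O6, C3 and back to C5. Two new bonds close that ring, C7-C5 and O6-C3. No bond is lost outright. C7-N2 and C5-C3, triple on the left-hand side, are double bonds of the ring on the right-hand side, and the formal charges on N2 and O6 are gone. Note for later: the changed group sits directly on C7, an atom whose bonds change, on both sides: at the end of the nitrile oxide chain on the left-hand side, and on the ring carbon between N2 and C5 on the right-hand side.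

A reaction energy is, for both members, the difference between the separate, relaxed molecules of the two sides, left-hand side subtracted from right-hand side; the four reaction energies are computed at B3LYP-D3(BJ)/def2-SVP for the gas phase; reactants and products keep the structures optimised at B3LYP-D3(BJ)/def2-SVP, where their harmonic frequencies are computed as well; lower means further towards the negative; at 1.0 kcal/mol or less apart, two reaction energies are too close to call; each free energy is that of ideal gases at 1 atm and 298.15 K; both reactions join two molecules into one; the entropy lost with the free motion of two molecules enters only the free energy, with a plus sign.

In electronic energy, -78.2 kcal/mol is computed as the reaction energy of the methyl member, -84.4 kcal/mol as that of the bromo member; the difference comes to 6.2 kcal/mol, and the lower value belongs to the bromo member.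

The methyl member has a reaction energy of -60.0 kcal/mol in free energy, the bromo member one of -66.2 kcal/mol; the bromo member's reaction energy is the lower of the two, by 6.2 kcal/mol.

The difference, the bromo member's reaction energy less the methyl member's, is what a formal exchange would cost or give: the bromo member's reaction forwards together with the methyl member's backwards.

As the kind of energy changes, the methyl member's reaction energy shifts by +18.2 kcal/mol, the bromo member's by +18.2 kcal/mol; the difference is -6.2 kcal/mol both times: unchanged to the tenth.

For this class the count runs over 245 pairs, which draw on 172 reactions: a pair's difference changes by a median of 0.7 kcal/mol, against 17.8 kcal/mol for a reaction energy alone, both as sizes; in eight pairs out of ten the change is 1.3 kcal/mol or less; a lower member is named in electronic energy in 156 pairs; in free energy that member stays lower in 143, gives way in none, and the call is too close in 13; this pair was itself counted for the class.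

For one more pair from the class, estimate the difference in free energy by the one in electronic energy; eight times out of ten the two lie within 1.3 kcal/mol; in 143 of the 156 ranked pairs the lower member stays the same; for a single reaction energy the median shift is 17.8 kcal/mol: at least twice a difference's 0.7 kcal/mol; the accuracy of the harmonic treatment is not what these counts test.

The rule holds exactly here: the difference is the same to the tenth at both settings; the bromo member stays the lower member, in electronic energy and in free energy.

How often such an estimate holds was counted on some computed cases of the class; for further cases it may hold less often.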